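`CC[C:7](CC)=[C:6]=O.CO[C:3]#[CH:4]>>CC[C:7]1(CC)[C:6](=O)[C:3](OC)=[CH:4]1`

`O=[C:6]=[C:7](F)F.CO[C:3]#[CH:4]>>CO[C:3]1=[CH:4][C:7](F)(F)[C:6]1=O`

Read from left to right, both reactions drawn here are of one class: each is a [2+2] cycloaddition of a ketene with an alkyne to a cyclobutenone.

One change between the two drawings: the two ethyl groups on C7 of the ethyl member are two fluorine atoms in the fluoro member. Everything else is the same. The ketene of the ethyl member is diethylketene, that of the fluoro member difluoroketene; in each, C7 is double-bonded to C6, and C6 is double-bonded to the oxygen. The partner in both is methoxyacetylene: C3 carries the methoxy group and is triple-bonded to C4, and C4 carries the hydrogen. Both reactions make the same two new bonds, C7-C4 and C6-C3. Nothing breaks outright. C7-C6 drops to a single bond, and C3-C4, triple in the alkyne, is drawn double in the product. The changed group sits directly on a reacting atom: C7, which gains the bond to C4. Each product is a cyclobutenone: a four-membered carbon ring with a ketone and one ring double bond. C7 is the ring carbon that holds the two ethyl groups or the two fluorine atoms, between C6, the carbonyl carbon, and C4. The oxygen stays on C6 and the methoxy group on C3 in both members.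

Gaps of 1.0 kcal/mol or less are left uncalled; no structure is optimised anew in the solvent model: the geometries are the gas-phase ones; the two barriers have the same kind of zero: the separated molecules; all barriers here are electronic energies from one level, B3LYP-D3(BJ)/def2-SVP.

The barriers in the gas phase are 19.1 kcal/mol for the ethyl member and 2.8 kcal/mol for the fluoro member; the gap is 16.3 kcal/mol, and the lower barrier is the fluoro member's.

The ethyl member's barrier stands at 18.9 kcal/mol and the fluoro member's at 2.3 kcal/mol in a conductor-like polarizable continuum model of toluene: the two lie 16.6 kcal/mol apart, and the fluoro member has the lower barrier.

From the gas phase to the conductor-like model of toluene the ethyl member's barrier moves by -0.2 kcal/mol and the fluoro member's by -0.5 kcal/mol: the gap (the fluoro member's barrier less the ethyl member's) goes from -16.3 kcal/mol to -16.6 kcal/mol and so moves by 0.3 kcal/mol.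

Taking the counted pairs of the class together, 66 pairs of 59 reactions, the median size of a barrier's move is 0.8 kcal/mol, that of a gap's move 0.3 kcal/mol; 0.8 kcal/mol or less is the move of eight gaps in ten; the order that is called in the gas phase, in 57 pairs, stands in the conductor-like model of toluene in 56, is turned round in none and is too close to call in 1; this pair is among those counted.

As for a further pair of this class, carry the gap over from the gas phase to the conductor-like model of toluene unchanged and allow 0.8 kcal/mol, which covers eight cases of ten; a single barrier is another matter: its median move, 0.8 kcal/mol, is at least twice the gap's, 0.3 kcal/mol; how true the continuum model is lies outside these numbers.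

Here the gap moves by 0.3 kcal/mol, which is within the allowance of 0.8 kcal/mol; the order of the two holds, with the fluoro member the lower in the gas phase as in the conductor-like model of toluene.

How often such an estimate holds was counted on some computed cases of the class; for further cases it may hold less often.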